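A: The forecaster thought of a bridged bicyclic lactone on seeing the left side. Here is the step as drawn: `CO[C@H]1[C@H](C=O)[C@H:2]2[C:1](=O)[O:8][C@@H:9]1[CH:4]=[CH:3]2>>O=[C:1]=[O:8].CO[C@H]1[C@H](C=O)[CH:2]=[CH:3][CH:4]=[CH:9]1`.

B: Name it, then.

A: As drawn, from left to right, this step is a retro-Diels-Alder loss of carbon dioxide from the bicyclic adduct of a 2-pyrone and an alkene.

B: What can anyone read off the drawing alone?

A: The six-membered ring carries a methoxy group on the carbon next to C9 and an aldehyde group on the carbon next to C2. A two-atom bridge, C1 and O8, spans C2 and C9. Two bonds break, C2-C1 and C9-O8. C3-C4 drops to a single bond. C2-C3 and C4-C9 each rise to a double bond, and O8-C1 rises to a double bond in the carbon dioxide on the right.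

B: What did the forecaster make of the two breaking bonds?

A: The forecaster reasoned that C2-C1 would be the weaker of the two. It expected the aldehyde group to ease that cleavage, and it mistakenly thought the new diene would be in conjugation with that group, when in fact a saturated carbon separates them. The forecaster judged that the methoxy group would have only a mild effect on the carbon-oxygen bond. The forecaster concluded that C2-C1 should stretch further at the transition state, with C9-O8 lagging behind.

B: And the height of the climb?

A: The forecaster argued that the lactone would have to twist. It expected both bonds to be stretched before the transition state paid back the cost, and it expected the aldehyde group to assist.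

B: Where on the path should the saddle sit?

A: The forecaster pictured a diene only partly formed at that point. It also pictured the carbon dioxide still bent and still bonded. The forecaster concluded that the saddle would lie roughly midway between the two ends.

B: Now the calculation. How high is the climb?

A: The setting, unless another is named: electronic energy, ωB97M-V/def2-TZVP//B3LYP-D3(BJ)/def2-SVP, the gas phase, with a barrier measured from the minimum at the reactant end of the path. For this step the calculation gives a barrier that comes to 40.0 kcal/mol above the minimum at the reactant end of the path, in electronic energy at ωB97M-V/def2-TZVP//B3LYP-D3(BJ)/def2-SVP in the gas phase. The blind forecast of 32.0 kcal/mol for the barrier in electronic energy above the minimum at the reactant end of the path at ωB97M-V/def2-TZVP//B3LYP-D3(BJ)/def2-SVP in the gas phase was 8.0 kcal/mol too low.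

B: And the balance of the whole step?

A: The step comes with a -7.0 kcal/mol reaction energy between the minima at the two ends of the path, in electronic energy at ωB97M-V/def2-TZVP//B3LYP-D3(BJ)/def2-SVP in the gas phase.

B: Now the breaking bonds. Where does the carbon-carbon one stand?

A: The optimised structures have C2-C1 measuring 1.53 Å at the reactant end of the path, and then C2-C1 measuring 1.83 Å at the transition state. The forecast of 2.30 Å for C2-C1 was 0.47 Å too long.

B: The carbon-oxygen bond?

A: The same two structures have C9-O8 measuring 1.45 Å at the reactant end of the path, and then C9-O8 measuring 2.17 Å at the transition state. On this distance, the forecast of 2.05 Å for C9-O8 was 0.12 Å too short, which counts as a hit.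

B: Is this a true saddle point, and what moves in it?

A: The structure has a single imaginary frequency of 539i cm-1. Of the stretching of the two breaking bonds in the imaginary mode, C2-C1 makes up 69%.

B: What else does that structure tell us?

A: The bond orders are of Wiberg's kind, in the IAO basis and the charges are IAO charges, at B3LYP-D3(BJ)/def2-SVP. The two breaking bonds appear as C2-C1 with a bond order of 0.55 at the transition state and C9-O8 with a bond order of 0.27. C2-C1 stands at 41% of its change in bond order, and C9-O8 stands at 71% of its change in bond order. At the transition state, C9-O8 is further along than C2-C1. The forecaster's guess that C2-C1 would stretch further, with C9-O8 lagging behind, does not hold. The path runs in one stage.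

B: And the ring, with the departing unit?

A: In the ring there stand C2-C3 with a bond order of 1.28 at the transition state, C4-C9 with a bond order of 1.42 and C3-C4 with a bond order of 1.45. The departing unit shows O8-C1 with a bond order of 1.54. O8 carries a charge of -0.33 e on O8 at the reactant end of the path, and then a charge of -0.42 e on O8 at the transition state.

B: So where on the path does the saddle stand?

A: On average the two breaking bonds stand at 56% of their change in bond order. The structure has a synchronicity of 0.73 at the transition state. The blind forecast that the transition state would be central holds: the saddle point is central.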